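In `CC(C)[O:1][C:7]1(CC(=O)C(F)(F)F)[N:4]=[N:5]1>>CC(C)[O:1][C:7]CC(=O)C(F)(F)F.[N:4]#[N:5]`, C7 is the ring carbon of the reactant and carries two groups outside the ring: an isopropoxy group, bonded through O1, and a methylene group. The step drawn here, read from left to right, is a loss of dinitrogen from a diazirine to a carbene. The methylene carbon on C7 is joined to a ketone carbonyl carbon, and that carbonyl carbon bears a trifluoromethyl group. The ring of the diazirine has three members, C7, N4 and N5, with a double bond between the two nitrogen atoms and a single bond from each of them to C7. C7 carries no hydrogen: its four bonds go to O1, to the methylene carbon, to N4 and to N5. Two bonds break in the step as drawn, C7-N4 and C7-N5, and both belong to the ring. N4 and N5 leave as dinitrogen, a separate molecule in which the two atoms are joined by a triple bond. What is new in the carbene is C7 itself: it bears two bonds, one to O1 and one to the methylene carbon. Counted from the reactant at its lowest located minimum: electronic energies, gas phase, geometries from B3LYP-D3(BJ)/def2-SVP throughout. Between B3LYP-D3(BJ)/def2-SVP and ωB97M-V/def2-TZVP this step's barrier moves by +4.9 kcal/mol: from 25.8 kcal/mol to 30.7 kcal/mol. Over 106 steps of the class, computed alike, that change has a median of +1.1 kcal/mol; its middle eight tenths run from 0.0 kcal/mol to +2.7 kcal/mol: this step lies over the upper end of that span. The steps scatter around the class's median move, +1.1 kcal/mol, by more than its size, so mind the allowance first; the class's median added to the barrier at B3LYP-D3(BJ)/def2-SVP estimates the barrier at ωB97M-V/def2-TZVP for a next step computed alike, 1.6 kcal/mol being the allowance: of the steps counted, eight of ten or more bear that out. Taken as it is, this step's barrier at B3LYP-D3(BJ)/def2-SVP misses the one at ωB97M-V/def2-TZVP by 4.9 kcal/mol; the sum with the median, 26.9 kcal/mol, is 3.8 kcal/mol off, outside the allowance. None of the 106 steps counted is this step.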